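I start with what is drawn. One partner is `N[C:4](N)=[NH:9]`. Its carbon C4 carries two amino groups and is doubly bonded to N9, which bears one hydrogen. The other partner is `C=[CH:7]C`. Its carbon C7 is the inner carbon of the double bond. It carries a methyl group, the methylene end and the hydrogen H7.

Now the product, `C=[C:7](C)[C:4](N)(N)[NH2:9]`. C7 keeps its methyl group and its double bond to the methylene end. It has given up H7 and is joined to C4 instead. C4 now carries three nitrogen atoms and one carbon atom. N9 has taken H7 and is an amino group.

I list the changes. C7-C4 forms. H7-N9 forms. C7-H7 breaks. C4-N9 drops to a single bond. The reacting atoms C7, H7, N9 and C4 make a ring of four atoms at the transition state.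

My questions are these. Does the hydrogen move at the same point of the path as the carbon-carbon bond closes, or at a different one? Where on the path does the transition state lie? How high is it?

I need conventions. On bonding, charges are IAO charges and bond orders are Wiberg bond orders in the IAO basis. On energies, what follows is electronic energy at B3LYP-D3(BJ)/def2-SVP in the gas phase wherever nothing else is named, with each barrier counted from the complex of the two partners.

I take the sequence as my opening question. In the calculation, along the path C7-H7 changes before C7-C4. For the other bond to hydrogen, along the path C7-C4 lags behind H7-N9. As for the two bonds to H7, along the path C7-H7 and H7-N9 change together.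

Next, the location of the top. The computed path says that the transition state lies at 27% of the stretch of the path in which the bonds change.

I go to that point and look at H7. How long are its two bonds there, and what separates C7 from C4? 27% into the stretch of the path in which the bonds change, the electronic energy at B3LYP-D3(BJ)/def2-SVP in the gas phase stands at 66.3 kcal/mol above the complex of the two partners; C7-C4 is 2.64 Å long (bond order 0.09), H7-N9 is 1.06 Å long (0.72), C7-H7 is 2.00 Å long (0.13).

That settles the height. The climb comes out as a barrier of 66.3 kcal/mol in electronic energy above the complex of the two partners at B3LYP-D3(BJ)/def2-SVP in the gas phase. A single-point energy on the same geometry yields a barrier of 68.0 kcal/mol in electronic energy above the complex of the two partners at ωB97M-V/def2-TZVP//B3LYP-D3(BJ)/def2-SVP in the gas phase.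

What remains is the product end of the path. There I watch the distance between C7 and C4 and its bond order. I also check whether H7 still has any tie to C7. 98% into the stretch of the path in which the bonds change, the electronic energy at B3LYP-D3(BJ)/def2-SVP in the gas phase stands at 30.9 kcal/mol above the complex of the two partners; C7-C4 is 1.87 Å long (bond order 0.80), H7-N9 is 1.02 Å long (0.92), C7-H7 is 2.55 Å long (0.00).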